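The bonds to be made and broken stand in the labelled reaction `C[S@@:4](=[O:5])[S:8][CH2:6]c1cccc(Cl)c1>>C[S:4][OH:5].Clc1cccc([CH:6]=[S:8])c1`: H6-O5 forms, while H6-C6 and S8-S4 break. The step drawn here, read from left to right, is a syn elimination of a thiosulfinate over five centres, giving a thiocarbonyl compound and a sulfenic acid. The reactant, `C[S@@:4](=[O:5])[S:8][CH2:6]c1cccc(Cl)c1`, carries three groups on S4, a stereocentre as drawn: a methyl group, the oxygen O5 and the sulfur S8. S8 links S4 to C6, a methylene carbon that bears H6, a second hydrogen and a phenyl ring with chlorine meta to C6. H6 passes from C6 to O5 at the saddle point, where the reacting atoms H6, C6, S8, S4 and O5 form a ring of five atoms. C6-S8 rises to a double bond, and S4-O5 drops to a single bond. In the sulfenic acid `C[S:4][OH:5]`, S4 bears the methyl group and O5, and O5 now bears the former H6. In the thiocarbonyl compound `[S:8]=[CH:6]c1cccc(Cl)c1`, C6 bears one hydrogen, the ring and the new double bond to S8. The geometries come from B3LYP-D3(BJ)/def2-SVP; the barriers, electronic energies in the gas phase, count from the reactant at its lowest located minimum. The barrier of this step: 13.6 kcal/mol at B3LYP/def2-SVP; 14.8 kcal/mol at B3LYP-D3(BJ)/def2-SVP; the move, +1.2 kcal/mol. The moves of 96 steps computed alike in its class have the median +0.7 kcal/mol; between +0.1 kcal/mol and +1.9 kcal/mol fall eight of ten moves: this step lies inside that span. A median move of +0.7 kcal/mol is less than the scatter around it: the allowance counts for more than the median; take what B3LYP/def2-SVP gives for the barrier of a next step computed alike, add the class's median, and the result estimates the B3LYP-D3(BJ)/def2-SVP barrier within an allowance of 1.2 kcal/mol: the sum lay that near in eight of ten or more of the steps counted. Left as they are, this step's two barriers are 1.2 kcal/mol apart; after the median is added the sum, 14.3 kcal/mol, stands 0.5 kcal/mol away, within the allowance. This step is itself among the 96 steps counted. Oxidised sulfur needs a larger basis than def2-SVP. With the geometries unchanged, a better level, ωB97M-V/def2-TZVP, gives this step a barrier of 25.2 kcal/mol.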